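Question: follow the step `CS(=O)(=O)[N:5]=[N+:1]=[N-:9].CO/[CH:8]=[CH:3]/[N+](=O)[O-]>>CO[C@H:8]1[N:5](S(C)(=O)=O)[N:1]=[N:9][C@@H:3]1[N+](=O)[O-]` from the reactant end of its path to the product end, and state where its transition state lies and how high it stands.

At the reactant end stand two partners with no bond drawn between them, `CS(=O)(=O)[N:5]=[N+:1]=[N-:9]` and `CO/[CH:8]=[CH:3]/[N+](=O)[O-]`. One is an azide, a chain of three nitrogens in the sequence N5, N1, N9. N5 carries the methanesulfonyl group, N1 holds the formal positive charge and N9 the formal negative charge. The other partner is an alkene whose carbons C8 and C3 are joined by a double bond. C8 carries the methoxy group, C3 carries the nitro group, and each of these two carbons bears one hydrogen.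

The product is a ring of five atoms, running N5, N1, N9, C3, C8 and back to N5. The three substituents stay where they were: the methanesulfonyl group on N5, the methoxy group on C8, the nitro group on C3. Two bonds form. N5-C8 joins the sulfonyl-bearing nitrogen to the methoxy-bearing carbon, and N9-C3 joins the terminal nitrogen to the nitro-bearing carbon. No bond breaks as drawn. N5-N1 drops to a single bond, and C8-C3 drops to a single bond.

The step drawn here, read from left to right, is a 1,3-dipolar cycloaddition of an azide to an alkene.

Two conventions apply to the numbers from here on. For the energies, unless the sentence names something else, read every energy as electronic energy at B3LYP-D3(BJ)/def2-SVP in the gas phase and every barrier as measured from the complex of the two partners. Throughout, bond orders are Wiberg bond orders in the IAO basis.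

The atoms to look at are N5, C8, N9 and C3. In the calculation, at 4% of the stretch of the path in which the bonds change, the electronic energy at B3LYP-D3(BJ)/def2-SVP in the gas phase is 12.5 kcal/mol above the complex of the two partners, with N5-C8 at 2.42 Å (bond order 0.07), N9-C3 at 2.63 Å (0.05).

Where on the path does the transition state lie? The transition state comes at 44% of the stretch of the path in which the bonds change.

How high does that saddle point stand? The calculation finds a barrier of 21.7 kcal/mol at B3LYP-D3(BJ)/def2-SVP in the gas phase, in electronic energy, above the complex of the two partners, and beside it a barrier of 23.7 kcal/mol at ωB97M-V/def2-TZVP//B3LYP-D3(BJ)/def2-SVP in the gas phase, in electronic energy, above the complex of the two partners.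

How far have the two forming bonds changed at that saddle point? The two forming bonds have made 36% of their change in bond order at the transition state, on average: by that measure (under 40% early, over 60% late) it is early; where it lies on the way, in per cent of the stretch, is another measure.

The path runs in one stage.

Now back to N5-C8 and N9-C3, the two new bonds of the ring. Towards the close of the stretch, at 99% of the stretch of the path in which the bonds change, the electronic energy at B3LYP-D3(BJ)/def2-SVP in the gas phase is 3.1 kcal/mol below the complex of the two partners, with N5-C8 at 1.58 Å (bond order 0.85), N9-C3 at 1.50 Å (0.96).

The point at 99% of that stretch is not the path's end: its energy stands 6.4 kcal/mol above the minimum at the product end of the path. The step has a reaction energy of -9.5 kcal/mol at B3LYP-D3(BJ)/def2-SVP in the gas phase, in electronic energy, between the minima at the two ends of the path. With the geometries unchanged, a better level, ωB97M-V/def2-TZVP, gives this step a reaction energy of -17.4 kcal/mol.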